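We have a ring of five atoms on the board, with a sulfur in it that carries two oxygens, and we write the step out in full: `C[C:3]1(C)[C:1](c2cccc(Cl)c2)=[CH:4][CH2:8][S:7]1(=O)=O>>C[C:3](C)=[C:1](c1cccc(Cl)c1)[CH:4]=[CH2:8].O=[S:7]=O`. Let us walk round the ring. S7 has two carbon neighbours. One is C3, which carries two methyl groups. The other is C8, a methylene carbon. Next to C3 stands C1, which bears the chlorophenyl group and is joined by a double bond to C4, the ring carbon with one hydrogen. C4 closes the walk at C8. On the right-hand side the ring is gone: S7 has left with its two oxygens, and the carbon chain remains.

Now the bookkeeping. C3-S7 breaks, and C8-S7 breaks. C3-C1 rises to a double bond. C4-C8 rises to a double bond. C1-C4 drops to a single bond. The step drawn here, read from left to right, is a cheletropic loss of sulfur dioxide from a 3-sulfolene to a diene.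

How high is the saddle point on the way from left to right? And when we say "the barrier", which kind of energy do we mean, and from which point do we count? We fix our convention now: unless the sentence names something else, read every energy as electronic energy at ωB97M-V/def2-TZVP on geometries from B3LYP-D3(BJ)/def2-SVP in the gas phase and every barrier as measured from the reactant at its lowest located minimum.

We begin with the bare electronic energy, where the calculation finds a barrier of 35.3 kcal/mol above the reactant at its lowest located minimum, in electronic energy at ωB97M-V/def2-TZVP//B3LYP-D3(BJ)/def2-SVP in the gas phase. Adding the zero-point energy, we come to a barrier of 33.1 kcal/mol above the reactant at its lowest located minimum, in electronic energy with zero-point energy at ωB97M-V/def2-TZVP//B3LYP-D3(BJ)/def2-SVP in the gas phase. Going from electronic energy to electronic energy with zero-point energy at B3LYP-D3(BJ)/def2-SVP in the gas phase lowers the barrier, counted from the reactant at its lowest located minimum, by 2.2 kcal/mol. Enthalpy is our next stop, and here the saddle point stands at a barrier of 33.6 kcal/mol above the reactant at its lowest located minimum, in enthalpy at ωB97M-V/def2-TZVP//B3LYP-D3(BJ)/def2-SVP in the gas phase.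

Free energy comes next, with a barrier of 32.1 kcal/mol above the reactant at its lowest located minimum, in free energy (harmonic, 1 atm) at ωB97M-V/def2-TZVP//B3LYP-D3(BJ)/def2-SVP in the gas phase. Going from electronic energy to free energy (harmonic, 1 atm) at B3LYP-D3(BJ)/def2-SVP in the gas phase lowers the barrier, counted from the reactant at its lowest located minimum, by 3.2 kcal/mol. What do we read once the low modes are treated after Grimme? The computed value is a barrier of 32.4 kcal/mol above the reactant at its lowest located minimum, in free energy (low modes after Grimme, 1 atm) at ωB97M-V/def2-TZVP//B3LYP-D3(BJ)/def2-SVP in the gas phase.

There is one more choice to make on the board. The standard state of a free energy for dissolved species is the fixed molar concentration at which every species is reckoned when the free energy is quoted. Taking the harmonic free energy to that footing, we write down a barrier of 32.1 kcal/mol above the reactant at its lowest located minimum, in free energy (harmonic, 1 M) at ωB97M-V/def2-TZVP//B3LYP-D3(BJ)/def2-SVP in the gas phase. With the low modes after Grimme on the same footing, we write down a barrier of 32.4 kcal/mol above the reactant at its lowest located minimum, in free energy (low modes after Grimme, 1 M) at ωB97M-V/def2-TZVP//B3LYP-D3(BJ)/def2-SVP in the gas phase.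

From where do we count all of this? The left side of the board holds one molecule, so the count starts from that molecule. The minimum at the reactant end of the path is a starting point of its own, and from there the calculation has a barrier of 35.3 kcal/mol above the minimum at the reactant end of the path, in electronic energy at ωB97M-V/def2-TZVP//B3LYP-D3(BJ)/def2-SVP in the gas phase.

Where does the step lead? The path closes with a reaction energy of 2.7 kcal/mol between the minima at the two ends of the path, in electronic energy at B3LYP-D3(BJ)/def2-SVP in the gas phase. It also closes with a reaction energy of 14.6 kcal/mol between the minima at the two ends of the path, in electronic energy at ωB97M-V/def2-TZVP//B3LYP-D3(BJ)/def2-SVP in the gas phase.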